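How high is the barrier when this amide turns about its central bond? We start at the board with the drawing: `c12[cH:2][c:6]([C:8](=[O:4])[NH:3][c:5]3nc(c[s:1]3)C(C)C)[nH]c1cccc2Cl`. The moving part is C8-N3: C8 holds O4 and C6 of the indole, while N3 holds H3 and C5 of the thiazole, whose ring also carries an isopropyl group. No bond forms or breaks: this is a turn about the carbon-nitrogen bond of an N-aryl amide. We take our numbers from a calculation, and a forecast comes first. The neural network potential OrbMol v2 produced both geometries and energies.

The forecaster saw a note on the starting form, the drawing and the kind of step, and no number. The reasoning began at the axis C8-N3, where the lone pair on N3 feeds the carbonyl and the turn must break that overlap. The forecaster judged this amide weaker than an alkyl amide, because the electron-poor thiazole draws on the same lone pair through C5 and the electron-rich indole feeds the acyl carbon through C6, and placed the barrier below that of simple secondary amides. Some of that was given back, as the attractive contact between S1 and O4 in the start is lost on turning. The end put the thiazole beside the indole, which the forecaster took as crowded and poor in its dipoles, with partial relief from the indole hydrogen on nitrogen reaching the thiazole nitrogen. At the saddle the forecaster had the axis losing its double-bond character and stretching toward a single bond.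

Gas-phase electronic energy is meant, measured from the starting form, save where noted. We find a climb of 16.2 kcal/mol in electronic energy to the saddle point. The path was followed from a single initial conformer. For the barrier in electronic energy the forecast stood at 16.0 kcal/mol, 0.2 kcal/mol too low. Alongside it stands 15.9 kcal/mol as the free energy of activation at 298 K and one atmosphere (low modes after Grimme). The step ends 5.9 kcal/mol above its start in electronic energy. The guess for the end minus the start in electronic energy, 4.5 kcal/mol, turned out 1.4 kcal/mol too low. In free energy at 298 K, the end minus the start is 6.0 kcal/mol. Then comes 10.3 kcal/mol in electronic energy for the reverse step. OrbMol v2 imitates ωB97M-V with def2-TZVPD.

Now we follow the atoms, with O4 as our reference. The side of O4 is held by C5 in the starting form and by H3 in the final form. The dihedral angle O4-C8-N3-H3 goes from about 180° in the starting form to 69° at the top of the barrier and to about 5° in the final form. The torsion angle O4-C8-N3-C5 reads -61° at the top of the barrier, against about 0° in the starting form and about 170° in the final form. At the top of the barrier both groups on N3 lean toward O4, one on each face of the carbonyl plane. Next we lay a ruler along the axis. In the starting form C8-N3 is 1.36 Å, at the top of the barrier 1.44 Å, in the final form 1.37 Å. The guess of 1.43 Å for the axis at the saddle point came out 0.01 Å too short. Then we look outward, first to the indole side and after that to the thiazole side. At the top of the barrier C8-C6 measures 1.46 Å; it is 1.47 Å in the starting form and 1.48 Å in the final form. The departure from flat about C8-C6 goes from about 5° through about 0° at the top of the barrier to about 5°. The group joined through C5-N3 turns as well. In the starting form the tilt about C5-N3, counted from flat, is about 0°, at the top of the barrier about 40°, in the final form about 70°. In the starting form the angle sum at N3 is 360°, at the top of the barrier about 340°, in the final form 358°. Only one of the two ways over the top was followed.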